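How high is the barrier when this aryloxide meets bromomethane, and how long are the two changing bonds at the transition state? The forecaster could see the structures and the bonds that change, and it could see no number of the calculation. The reaction as drawn is `N(Cc1cc(cc([c:3]1[O-:2])Cl)Cl)c1ccc(cc1)Cl.[CH3:6][Br:8]>>c1(ccc(cc1)NCc1[c:3]([O:2][CH3:6])c(cc(c1)Cl)Cl)Cl.[Br-:8]`. What happens here is an SN2 attack on an alkyl halide by an aryloxide. In the substrate, O2 bears the negative charge and is bonded to the ring carbon C3. Two chlorines stand on that ring, and a methylene bridge joins it to an amine nitrogen that carries a second, chlorinated ring. In the bromomethane, C6 carries three hydrogens and Br8. Between the two sides of the drawing, the new bond O2-C6 forms and C6-Br8 breaks, and the product side shows a bromide anion beside the methyl ether.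

The forecaster reasoned that a methyl carbon and a good leaving group should favour a low barrier. It reasoned that the nucleophile should be much less reactive than a simple alkoxide. The forecaster argued that the charge on oxygen would be spread into the ring and further stabilized by the two chlorines. The forecaster thought that the amine hydrogen would also stabilize O2 in the reactants, and that this contact would have to weaken partly at the saddle point. It expected the step to release energy only moderately, because this aryloxide should be a fairly weak base and bromide a very stable anion. For the lengths, the forecaster expected C6-Br8 to be stretched at the saddle point. It expected O2-C6 to remain longer there than in the product.

Now the calculation. Both geometries and energies were obtained with a neural network potential, OrbMol v2. Values are gas-phase electronic energy, counted from the complex of the two partners, unless noted. For this step the calculation arrives at a barrier of 17.8 kcal/mol. The blind forecast of 17.0 kcal/mol for the barrier lay 0.8 kcal/mol too low. A single initial conformer lies behind the barrier.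

The next question is the shape of the saddle point and how its bonds stand. GFN2-xTB yielded charges and Wiberg bond orders. The three atoms of the exchange show O2-C6-Br8 at 175° in the transition structure. Between the partners, the substrate has given up charge at the transition state, and the bromomethane has taken up charge at the transition state. At the ring, the bond between oxygen and its carbon carries a bond order of 1.30 for O2-C3 at the saddle point.

The bond to bromine comes next. It carries a bond order of 0.56 for C6-Br8. Its geometry has C6-Br8 at 1.95 Å at the reactant end and C6-Br8 measuring 2.41 Å in the transition state. The forecast of 2.33 Å for C6-Br8 proved 0.08 Å too short.

The last bond to examine joins oxygen to the methyl carbon. That bond carries a bond order of 0.33 for O2-C6. The optimised structures give O2-C6 measuring 1.44 Å in the path's last minimum and O2-C6 measuring 1.98 Å in the transition structure. The forecast of 2.01 Å for O2-C6 was 0.03 Å too long. The potential aims to copy ωB97M-V/def2-TZVPD.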